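One bond has to be made in `CCC[C:3]#[N+:6][N-:9]/[CH:5]=[CH:7]/C>>CCC[C:3]1=[N:6][N:9]=[CH:5][C@H:7]1C`: C3-C7, and as drawn none has to be broken. The drawn orders of the neighbouring bonds change with it. C5-C7 drops to a single bond, and N9-C5 rises to a double bond. C3-N6 is drawn triple on the left and double on the right. The formal charges on N6 and N9 in the reactant are absent from the product. The product `CCCC1=NN=C[C@H]1C` carries a five-membered ring, with a propyl group and a methyl group on adjacent ring carbons. As drawn, from left to right, this step is a 1,5-electrocyclisation of an N-vinyl nitrile imine.

How high is the barrier of this step? How far does that number move from one kind of energy to the next? And from which point does the count begin? Throughout, unless the sentence names something else, read every energy as electronic energy at ωB97M-V/def2-TZVP on geometries from B3LYP-D3(BJ)/def2-SVP in the gas phase and every barrier as measured from the reactant at its lowest located minimum. For the bare electronic energy, the calculation gives a barrier of 14.8 kcal/mol at ωB97M-V/def2-TZVP//B3LYP-D3(BJ)/def2-SVP in the gas phase, in electronic energy, above the reactant at its lowest located minimum.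

Zero-point energy is the first term to enter, and with it the step shows a barrier of 13.9 kcal/mol at ωB97M-V/def2-TZVP//B3LYP-D3(BJ)/def2-SVP in the gas phase, in electronic energy with zero-point energy, above the reactant at its lowest located minimum. Going from electronic energy to electronic energy with zero-point energy at B3LYP-D3(BJ)/def2-SVP in the gas phase moves the barrier, counted from the reactant at its lowest located minimum, by 0.9 kcal/mol: the two values count as about the same. Enthalpy comes next, and there the step has a barrier of 13.3 kcal/mol at ωB97M-V/def2-TZVP//B3LYP-D3(BJ)/def2-SVP in the gas phase, in enthalpy, above the reactant at its lowest located minimum. Going from electronic energy to enthalpy at B3LYP-D3(BJ)/def2-SVP in the gas phase lowers the barrier, counted from the reactant at its lowest located minimum, by 1.5 kcal/mol. Free energy in its harmonic form stands at a barrier of 14.7 kcal/mol at ωB97M-V/def2-TZVP//B3LYP-D3(BJ)/def2-SVP in the gas phase, in free energy (harmonic, 1 atm), above the reactant at its lowest located minimum. With the low modes treated after Grimme, the free energy comes out as a barrier of 14.4 kcal/mol at ωB97M-V/def2-TZVP//B3LYP-D3(BJ)/def2-SVP in the gas phase, in free energy (low modes after Grimme, 1 atm), above the reactant at its lowest located minimum.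

The standard state of a free energy for a dissolved species is the reference concentration at which each species is taken to be present. On that concentration scale, the harmonic free energy comes out as a barrier of 14.7 kcal/mol at ωB97M-V/def2-TZVP//B3LYP-D3(BJ)/def2-SVP in the gas phase, in free energy (harmonic, 1 M), above the reactant at its lowest located minimum. The treatment after Grimme on the same scale gives the step a barrier of 14.4 kcal/mol at ωB97M-V/def2-TZVP//B3LYP-D3(BJ)/def2-SVP in the gas phase, in free energy (low modes after Grimme, 1 M), above the reactant at its lowest located minimum. Going from electronic energy to free energy (low modes after Grimme, 1 M) at B3LYP-D3(BJ)/def2-SVP in the gas phase moves the barrier, counted from the reactant at its lowest located minimum, by 0.4 kcal/mol: the two values count as about the same.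

That leaves the starting point of the count. Only one molecule reacts here, so there are no separated partners to count from. The path itself starts in a minimum of its own, and the count from that point comes to a barrier of 14.5 kcal/mol at ωB97M-V/def2-TZVP//B3LYP-D3(BJ)/def2-SVP in the gas phase, in electronic energy, above the minimum at the reactant end of the path.

Where does the step lead? The step shows a -35.6 kcal/mol reaction energy at B3LYP-D3(BJ)/def2-SVP in the gas phase, in electronic energy, between the minima at the two ends of the path. The step has a -47.9 kcal/mol reaction energy at ωB97M-V/def2-TZVP//B3LYP-D3(BJ)/def2-SVP in the gas phase, in electronic energy, between the minima at the two ends of the path.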